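What exactly changes between the two sides of this step, and between which atoms?

Start with what the drawing puts at the reacting atoms: `CS[c:9]1[cH:13][cH:5][c:12]([O:4][CH2:10][CH:8]=[CH2:7])[cH:1][cH:2]1>>CS[C:9]1=[CH:13][C@H:5]([CH2:7][CH:8]=[CH2:10])[C:12](=[O:4])[CH:1]=[CH:2]1`. On the left stands an allyl aryl ether: O4 is bonded to the ring carbon C12 and to C10, the methylene end of an allyl group whose other end is the terminal methylene C7, with C8 between them. C5, a ring carbon bearing one hydrogen, is the neighbour of C12, and a methylthio group is bonded to C9, para to C12 on the benzene ring.

As drawn, from left to right, this step is a Claisen-type [3,3]-sigmatropic rearrangement of an allyl vinyl or allyl aryl ether, sulfide or amine.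

On the right stands a ketone with a six-membered carbon ring, and C12 is its carbonyl carbon. The new bond is C5-C7, which ties the allyl group to the ring carbon next to the carbonyl; the bond that is gone is O4-C10. C5 now carries its hydrogen, C7, C12 and C13, and is a stereocentre as drawn. In the chain, C8-C7 drops to a single bond and C10-C8 rises to a double bond, with C10 as the terminal methylene. Around the ring, C12-O4 rises to a double bond, C5-C12 and C5-C13 drop to single bonds, and C13-C9 and C2-C1 rise to double bonds.

A reaction energy is the difference between the reactant and the product, each at its lowest located minimum; all energies are electronic energies in the gas phase; the two levels differ in how the energy is computed, not in the structures: the geometries are those of B3LYP-D3(BJ)/def2-SVP.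

For this step the calculation gives a reaction energy of 12.8 kcal/mol at M06-2X/def2-TZVP and of 8.8 kcal/mol at ωB97M-V/def2-TZVP: a shift of -4.0 kcal/mol.

Among the 2,197 steps counted for this class, the same change of level shifts the reaction energy by -2.6 kcal/mol in the median, by -3.4 kcal/mol to -1.4 kcal/mol in eight of ten; this step is among those counted and lies under that span.

For a further step in this class, take 2.6 kcal/mol off the value at M06-2X/def2-TZVP, and the result estimates that step's reaction energy at ωB97M-V/def2-TZVP, with a margin of 1.2 kcal/mol, that span's farthest reach from its median; what the margin covers is the shift's spread among the counted steps, not the error of either level.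

This step by the rule: 12.8 kcal/mol less 2.6 kcal/mol comes to 10.2 kcal/mol; the calculation at ωB97M-V/def2-TZVP has 8.8 kcal/mol, a gap of 1.4 kcal/mol, outside the margin.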